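`O=[C:4]1[CH2:5][C:8](Br)=[CH:7][C@@H:1](c2ccccc2)[O:3]1`

The reactant is a ring of six atoms that carries a phenyl group and a bromine. C1 bears the phenyl group and a hydrogen, and it is bonded to the ring oxygen O3 and to C7. O3 is bonded to C4, the carbon of the ester group, which also carries the carbonyl oxygen. Next to C4 stands C5, a methylene group. C5 is bonded to C8, the carbon that bears the bromine. C8 is joined by a double bond to C7, a carbon with one hydrogen, and C7 closes the ring at C1.

The step, with its reacting atoms labelled, is `O=[C:4]1[CH2:5][C:8](Br)=[CH:7][C@@H:1](c2ccccc2)[O:3]1>>O=[C:4]=[O:3].Br[C:8](=[CH2:5])/[CH:7]=[CH:1]\c1ccccc1`. As drawn, from left to right, this step is a retro-hetero-Diels-Alder loss of carbon dioxide from a 3,6-dihydro-2-pyranone to a diene.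

Which bonds must change? Two ring bonds break, C5-C4 and C1-O3. C5-C8 rises to a double bond. C7-C1 rises to a double bond, and O3-C4 rises to a double bond as well. C8-C7 drops to a single bond. On the right of the arrow, C4 has gone off with O3 and the carbonyl oxygen as carbon dioxide. The four carbons C5, C8, C7 and C1 remain as a chain: the bromine stays on C8, the phenyl group stays on C1, and C5 is now a terminal methylene. C1 is the one stereocentre of the reactant, and on the right it is an alkene carbon.

What should the structures alone lead one to expect? The forecaster reasoned that the bonds would reorganise in one cyclic shift around the ring. It expected a single transition state with no intermediate. The forecaster reasoned that C1-O3 and C5-C4 would not behave alike. C1-O3 should stretch first because the phenyl group on C1 would stabilise its loosening. The forecaster reasoned that the growing carbon dioxide character at C4 would help that stretch too. C5-C4 should lag, since C5 would have no comparable stabilisation. The forecaster judged that the transition state would be central. The forecaster reasoned that the phenyl group and the bromine would lower the barrier somewhat.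

What does the calculation find? For the numbers that come, barriers are counted from the minimum at the reactant end of the path; unless something else is named they are given in electronic energy, in the gas phase, at B3LYP-D3(BJ)/def2-SVP. Throughout, bond orders are Wiberg bond orders in the IAO basis.

How many stages does the path have? The blind forecast that the path would run in one stage holds: along the path the bonds change in one stage.

Look first at the two breaking bonds on the climb. 50% into the stretch of the path in which the bonds change, the electronic energy at B3LYP-D3(BJ)/def2-SVP in the gas phase stands at 36.1 kcal/mol above the minimum at the reactant end of the path; C5-C4 is 1.69 Å long (bond order 0.72), C1-O3 is 2.22 Å long (0.30).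

Where does the transition state lie? The transition state comes at 57% of the stretch of the path in which the bonds change. Concerning its place, the blind forecast that the transition state would be central holds: judged by how far the bond changes have come, the transition state is central.

How high is that point? The calculation finds a barrier of 36.7 kcal/mol in electronic energy above the minimum at the reactant end of the path at B3LYP-D3(BJ)/def2-SVP in the gas phase. Beside it stands a barrier of 44.8 kcal/mol in electronic energy above the minimum at the reactant end of the path at ωB97M-V/def2-TZVP//B3LYP-D3(BJ)/def2-SVP in the gas phase. The blind forecast of 33.0 kcal/mol for the barrier in electronic energy above the minimum at the reactant end of the path at B3LYP-D3(BJ)/def2-SVP in the gas phase was 3.7 kcal/mol too low.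

Do the two breaking bonds go together or one after the other? C1-O3 is half changed at 39% of the stretch of the path in which the bonds change, and C5-C4 is half changed at 65% of that stretch. At the transition state, C1-O3 is further along than C5-C4. As for the sequence, the blind forecast that C1-O3 would change before C5-C4 along the path holds: along the path C5-C4 lags behind C1-O3.

Beyond the saddle point, the same two bonds come up again. 73% into the stretch of the path in which the bonds change, the electronic energy at B3LYP-D3(BJ)/def2-SVP in the gas phase stands at 32.2 kcal/mol above the minimum at the reactant end of the path; C5-C4 is 1.98 Å long (bond order 0.34), C1-O3 is 2.40 Å long (0.07). At 73% of that stretch the path is not yet at its end: the energy there lies 34.6 kcal/mol above the minimum at the product end of the path. The step has a -2.4 kcal/mol reaction energy in electronic energy between the minima at the two ends of the path at B3LYP-D3(BJ)/def2-SVP in the gas phase.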